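The bonds to be made and broken can be read from `C[O:8][C:9][CH2:2]C(F)(F)F>>C[O:8]/[CH:9]=[CH:2]/C(F)(F)F`. H2-C9 forms. H2-C2 breaks. The step drawn here, read from left to right, is a 1,2-shift of hydrogen in a singlet carbene. The left side is a single molecule, the carbene `C[O:8][C:9][CH2:2]C(F)(F)F`, and the right side is a single molecule, the alkene `C[O:8]/[CH:9]=[CH:2]/C(F)(F)F`; neither carries a formal charge. In the carbene, C9 is the divalent carbon, drawn with no hydrogen on it, and the oxygen O8 of a methoxy group sits on this centre. C2 is a methylene carbon that bears the trifluoromethyl group, and H2 is one of its two hydrogens. In the alkene, the former H2 is bonded to C9, and the carbene centre is gone: C9 is now a vinyl carbon bearing the methoxy group. C2 has one hydrogen. The C2-C9 bond rises to a double bond. The methoxy and trifluoromethyl groups are drawn trans across this double bond. Each reaction energy is the difference between the reactant and the product, each at its lowest located minimum: what the product side has, less what the reactant side has; throughout this class one molecule becomes another; everything here is at B3LYP-D3(BJ)/def2-SVP in the gas phase, the geometries and harmonic frequencies too; free energies are for ideal gases at 298.15 K, each species at 1 atm. This step has an electronic reaction energy of -52.4 kcal/mol; in free energy it stands at -50.2 kcal/mol: a correction of +2.2 kcal/mol. +0.6 kcal/mol is the entropy term by itself: with the count of molecules unchanged, translation carries over and rotation nearly so; zero-point energy and thermal enthalpy make up the other +1.6 kcal/mol of the correction. Leaving the class aside and counting all 14,077 computed steps in which one molecule becomes another, none larger than 26 non-hydrogen atoms, 0.0 kcal/mol is the median correction, and from -1.7 kcal/mol to +2.8 kcal/mol lie four in five; a step of an unknown class can go by its electronic reaction energy alone, give or take 2.8 kcal/mol. Counting this class alone, 117 steps give a median correction of +1.7 kcal/mol, four in five between +0.3 kcal/mol and +2.8 kcal/mol; this step's own correction lies inside that range. The finer rule puts the reaction energy in free energy of a further step of the class at its electronic reaction energy plus 1.7 kcal/mol, margin 1.4 kcal/mol, as far as that range reaches from the median; the margins told here describe the correction's spread, not the reaction energy's accuracy. Here the rule by the count of molecules leaves -52.4 kcal/mol as it stands, and the calculation gives -50.2 kcal/mol: a gap of 2.2 kcal/mol, inside that rule's margin of 2.8 kcal/mol. Worked with the class's median, -52.4 kcal/mol plus 1.7 kcal/mol comes to -50.7 kcal/mol, 0.5 kcal/mol from the computed -50.2 kcal/mol, inside the class's margin of 1.4 kcal/mol; here the class's rule comes nearer.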